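The bonds that have to be made and broken are named by the atom labels of the step `C=[CH:7][C@@H:8](O)[N:9](C)[NH:4]N>>C/[N:9]=[CH:8]\O.C=[CH:7][NH:4]N`. The bonds that change in this step: a carbon-nitrogen bond forms, a carbon-carbon bond breaks, a nitrogen-nitrogen bond breaks and a carbon-nitrogen single bond becomes a double bond; the members of its class, steps that start from one molecule, drawn from a public data set and recomputed here, share this pattern. Membership goes by the changing bonds and by which of them share an atom, not by what else the molecule bears; the largest member has 9 non-hydrogen atoms.

N4-C7 is the bond to be made. C8-C7 and N9-N4 are the bonds to be broken, and C8-N9 rises to a double bond in the same step. The reactant is a single open-chain molecule built around a row of three nitrogen atoms: N9, N4 and a terminal amino nitrogen. N9 bears a methyl group as well as C8 and N4. N4 bears one hydrogen and stands between N9 and the terminal nitrogen. C8 is a stereocentre carrying a hydroxyl group, one hydrogen, N9 and C7. C7 is the inner carbon of a vinyl group, with one hydrogen and a double bond to a methylene end. At the saddle point the reacting atoms C7, C8, N9 and N4 form a ring of four atoms. No ring is drawn in the reactant or in either product. One product is new in its double bond between C8 and N9, which joins a carbon bearing hydroxyl and hydrogen to a nitrogen bearing methyl. The other is new in the bond between C7 and N4: the vinyl group now stands on N4 of a hydrazine.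

Electronic energies in the gas phase, barriers from the minimum at the reactant end of the path; both levels on geometries from B3LYP-D3(BJ)/def2-SVP. This step's barrier reads 66.1 kcal/mol at B3LYP/def2-SVP and 65.1 kcal/mol at B3LYP-D3(BJ)/def2-SVP, a move by -1.0 kcal/mol. Over 57 steps of the class, computed alike, that change has a median of -0.7 kcal/mol; its middle eight tenths run from -1.4 kcal/mol to -0.1 kcal/mol: this step lies inside that span. What carries over to a next step computed alike is the barrier at B3LYP/def2-SVP plus the class's median, with an allowance of 0.7 kcal/mol, as an estimate of the barrier at B3LYP-D3(BJ)/def2-SVP: in the class itself that held for eight of ten or more of the steps. Left as it stands, this step's 66.1 kcal/mol at B3LYP/def2-SVP lies 1.0 kcal/mol from its barrier at B3LYP-D3(BJ)/def2-SVP; the class's median added gives a sum of 65.4 kcal/mol, 0.3 kcal/mol away: within the allowance. The 57 steps counted include this step.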